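Question: in the step `C[CH:1]=[N+:6]=[N-:4].C/[N:5]=[CH:3]/CC(F)F>>C[C@@H:1]1[N:6]=[N:4][N:5](C)[C@@H:3]1CC(F)F`, which bonds change, what sits at the reacting atoms, and what barrier does the calculation give? C1-C3 and N4-N5 are the two bonds to be made; no bond breaks, and C1-N6 and C3-N5 each drop to a single bond. As drawn, from left to right, this step is a 1,3-dipolar cycloaddition of a diazo compound to an imine. The diazo compound carries a methyl group and one hydrogen on its carbon C1, which is joined to N6, the central nitrogen with the formal positive charge; N4, the terminal nitrogen, holds the formal negative charge. In the imine, N5 bears a methyl group, and C3 bears one hydrogen and a methylene that ends in a difluoromethyl group. The product is a five-membered ring of C1, N6, N4, N5 and C3 in which the formal charges are gone, N5 has three single bonds, and C1 and C3 are stereocentres that each bear one hydrogen. On geometries from B3LYP-D3(BJ)/def2-SVP throughout: electronic energies in the gas phase, with barriers from the separated molecules. +4.1 kcal/mol: by so much this step's barrier moves from B3LYP-D3(BJ)/def2-SVP, 12.0 kcal/mol, to ωB97M-V/def2-TZVP, 16.1 kcal/mol. In its class, 67 steps computed alike, the same change comes to +3.1 kcal/mol in the median and to between +2.0 kcal/mol and +4.2 kcal/mol in eight of ten: this step lies inside that span. In eight of ten or more of these steps the class's median, added to the barrier at B3LYP-D3(BJ)/def2-SVP, gave the barrier at ωB97M-V/def2-TZVP to within 1.1 kcal/mol: on a next step of the class computed alike allow for that much. Taken as it is, this step's barrier at B3LYP-D3(BJ)/def2-SVP misses the one at ωB97M-V/def2-TZVP by 4.1 kcal/mol; the sum with the median, 15.1 kcal/mol, is 1.0 kcal/mol off, within the allowance. This step is itself among the 67 steps counted.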